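Which bonds change in the step `C#[C:6][C:7](C)(C)[CH2:1][C:4](C)=O>>C[C:7](C)=[CH2:1].C#[C:6][C:4](C)=O`, and what correction and margin belong to its barrier? The reactant is a ketone with a quaternary carbon two bonds from its carbonyl carbon: C7 bears two methyl groups and an ethynyl group attached through C6, and the methylene C1 links C7 to the carbonyl carbon C4, which also bears a methyl group. A carbon-carbon bond forms, two carbon-carbon bonds break and a carbon-carbon single bond becomes a double bond: this pattern the step shares with the other members of its class, steps that start from one molecule, all from two public data sets, all recomputed at one level. For the class it counts which bonds change and which of them share an atom, nothing else in the molecule; no member has more than 10 non-hydrogen atoms.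

C6 is the inner carbon of the carbon-carbon triple bond, and its neighbour at the end of the alkyne carries the one alkyne hydrogen. C7 bears no hydrogen and C1 bears two. Read along the skeleton, the four reacting atoms make an open chain in the order C6, C7, C1, C4. The new bond C4-C6 forms between the two ends of that chain. C7-C6 breaks, C1-C4 breaks, and C7-C1 rises to a double bond. At the saddle point the reacting atoms form a ring of four atoms. The step splits one molecule into two: isobutene, with its new double bond between C7 and C1, and a ketone in which C4 now bears the ethynyl group in place of the methylene.

In this class one molecule passes through the saddle point; level, geometries and harmonic frequencies: B3LYP-D3(BJ)/def2-SVP; an ideal gas, 298.15 K, 1 atm; barriers count from the minimum at the reactant end of the path. To reach a free energy of activation the electronic barrier is corrected for zero-point energy, for thermal enthalpy and, through minus the temperature times its change, for entropy. The electronic barrier of this step, 76.6 kcal/mol, becomes 75.1 kcal/mol in free energy: the correction amounts to -1.5 kcal/mol. Counted over 406 of the class's steps, the correction has a median of -2.1 kcal/mol; the middle four fifths reach from -3.5 kcal/mol to -1.0 kcal/mol; the step told here lies inside that range. To estimate a further step of this class, take 2.1 kcal/mol off its electronic barrier and expect to be within 1.4 kcal/mol, as for at least four in five counted steps. Here: 76.6 kcal/mol less 2.1 kcal/mol leaves 74.5 kcal/mol, against 75.1 kcal/mol computed: 0.6 kcal/mol apart, inside the margin.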